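`C[C@H:4]1[C:3](=[O:1])[CH2:8][CH:6]=[C:2]1c1cccc(C#N)c1`

The ketone ring has five atoms: C3, C4, C2, C6 and C8. The carbonyl carbon C3 carries O1 and is bonded to two different neighbours. One is C4, a stereocentre as drawn, which bears a methyl group and one hydrogen. The other is C8, a methylene. C4 is also joined to C2, which carries a phenyl ring with a cyano group in the meta position. C2 is double-bonded to C6, and C6 closes the ring through C8.

The step as drawn is `C[C@H:4]1[C:3](=[O:1])[CH2:8][CH:6]=[C:2]1c1cccc(C#N)c1>>C/[CH:4]=[C:2](/c1cccc(C#N)c1)[CH:6]=[CH2:8].[C-:3]#[O+:1]`. The step drawn here, read from left to right, is a cheletropic loss of carbon monoxide from a cyclic ketone to a diene.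

Read from the drawing, C4-C3 and C8-C3 break, C3-O1 rises to a triple bond, and C3 leaves with O1 as carbon monoxide. In the open chain that remains, C4-C2 rises to a double bond, C6-C8 rises to a double bond, and C2-C6 drops to a single bond. Two questions are open. How high is the saddle point of this step above its reactant? And what becomes of that figure when the level of theory changes while the geometries stay as they are?

A number needs a convention: what follows is electronic energy at ωB97M-V/def2-TZVP on geometries from B3LYP-D3(BJ)/def2-SVP in the gas phase wherever nothing else is named, with each barrier counted from the reactant at its lowest located minimum. For this saddle point the calculation finds a barrier of 59.8 kcal/mol in electronic energy above the reactant at its lowest located minimum at ωB97M-V/def2-TZVP//B3LYP-D3(BJ)/def2-SVP in the gas phase.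

That answers the first question for one level, and the same structures can be taken through others. Keeping the structures of the saddle point and of the minima on both sides as B3LYP-D3(BJ)/def2-SVP gave them, the barrier in electronic energy above the reactant at its lowest located minimum in the gas phase is 57.4 kcal/mol at B3LYP-D3(BJ)/def2-SVP, 56.5 kcal/mol at B3LYP/6-31G(d), 57.4 kcal/mol at M06-2X/6-311+G(d,p) and 59.8 kcal/mol at ωB97M-V/def2-TZVP. The shifts come next, taken one level at a time. Going from B3LYP-D3(BJ)/def2-SVP to B3LYP/6-31G(d)//B3LYP-D3(BJ)/def2-SVP, in electronic energy in the gas phase, moves the barrier, counted from the reactant at its lowest located minimum, by 1.0 kcal/mol, which counts as about the same. Going from B3LYP-D3(BJ)/def2-SVP to M06-2X/6-311+G(d,p)//B3LYP-D3(BJ)/def2-SVP, in electronic energy in the gas phase, moves the barrier, counted from the reactant at its lowest located minimum, by 0.0 kcal/mol, which counts as about the same.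

There remains the far end of the path, where the open chain and carbon monoxide stand. The step has a reaction energy of 30.6 kcal/mol in electronic energy between the minima at the two ends of the path at B3LYP-D3(BJ)/def2-SVP in the gas phase. The step also has a reaction energy of 26.3 kcal/mol in electronic energy between the minima at the two ends of the path at ωB97M-V/def2-TZVP//B3LYP-D3(BJ)/def2-SVP in the gas phase.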